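A forecaster who sees only the two structures would ask which end of each molecule meets which end of the other. The drawing settles that: `C[CH:8]=[N+:2]=[N-:1].COC(OC)[C:6](C)=[CH2:7]>>COC(OC)[C@@:6]1(C)[C@@H:8](C)[N:2]=[N:1][CH2:7]1`. As drawn, from left to right, this step is a 1,3-dipolar cycloaddition of a diazo compound to an alkene. Partner A is `C[CH:8]=[N+:2]=[N-:1]`, which bears N1, N2 and C8, and partner B is `[CH2:7]=[C:6](C)C(OC)OC`, which bears C6 and C7.

What can be read off the drawing? C8 carries a methyl group and a hydrogen, and it stands at the end of the chain C8, N2, N1. C6 carries a methyl group and the dimethoxymethyl group, and C7 is the methylene end of the double bond. C8-C6 forms and N1-C7 forms. C6-C7 drops to a single bond, and so does C8-N2. The product holds a ring of five atoms: C6, C7, N1, N2 and C8. In that ring C6 has four carbon neighbours.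

How long will the two new bonds be at the saddle point? The forecaster reasoned that C8 would be a strong carbon nucleophile and that C6 would be the encumbered end. It expected C8-C6 to begin at long range and to be the longer and less developed of the two new bonds. The forecaster judged the methylene end C7 to be open, so N1-C7 should be the shorter and more advanced bond.

Where on the path will the saddle point lie? The forecaster expected both separations to stand clear above the product bond lengths. It reasoned that a ring-forming step should release energy, since two sigma bonds would form at the cost of one pi bond and the diazo pi system. It concluded that the transition state would be early.

How high will the barrier be? The forecaster reasoned that the alkene offered no strong electronic push. It assumed that the methyl group on C8 would add some cost. It guessed a figure from these two points.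

Now the saddle point itself, beginning with the bond between the two carbons. The optimised structure has C8-C6 measuring 2.29 Å at the transition state. The forecast of 2.35 Å for C8-C6 came out 0.06 Å too long, which counts as a hit.

At the nitrogen end, the same structure has N1-C7 measuring 2.21 Å. The forecast of 2.15 Å for N1-C7 came out 0.06 Å too short, which counts as a hit. In the finished ring the calculation has C8-C6 measuring 1.56 Å at the product end of the path and N1-C7 measuring 1.48 Å.

Charges are IAO charges and bond orders are Wiberg bond orders in the IAO basis, at B3LYP-D3(BJ)/def2-SVP. How far have the two new bonds come? The saddle point carries C8-C6 with a bond order of 0.33 at the transition state and N1-C7 with a bond order of 0.33. Set against the whole change, C8-C6 has made 35% of its change in bond order, and N1-C7 has made 33% of its change in bond order. On average the two forming bonds stand at 34% of their change in bond order. The blind forecast that the transition state would be early holds: the transition state is early.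

How many stages does the path have? The path has a single stage, and along the path C8-C6 and N1-C7 change together.

What of the bonds already present in the two molecules? The saddle point has C8-N2 with a bond order of 1.28 at the transition state, C6-C7 with a bond order of 1.54 and N2-N1 with a bond order of 2.26.

Does charge pass between the two molecules on the way up? Partner A has given up 0.08 e of charge at the transition state, and partner B has taken up 0.08 e of charge at the transition state.

What does the climb cost, and what pays for it? Unless the sentence names something else, read every energy as electronic energy at ωB97M-V/def2-TZVP on geometries from B3LYP-D3(BJ)/def2-SVP in the gas phase and every barrier as measured from the separated molecules. The 19.1 kcal/mol of electronic energy to distort partner A, the 10.0 kcal/mol of electronic energy to distort partner B and the electronic interaction energy of -17.9 kcal/mol between them add up to the barrier of 11.2 kcal/mol in electronic energy above the separated molecules at B3LYP-D3(BJ)/def2-SVP in the gas phase. The electronic distortion energy of partner A at B3LYP-D3(BJ)/def2-SVP in the gas phase, 19.1 kcal/mol, is larger than that of partner B, 10.0 kcal/mol.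

Does a surrounding medium change the picture of the climb? The barrier, counted from the separated molecules, moves by 0.2 kcal/mol on the way from the gas phase into the SMD (solvation model based on density) continuum model of acetonitrile, at B3LYP-D3(BJ)/def2-SVP, in electronic energy: the two values count as about the same. Next, the barrier, counted from the separated molecules, moves by 0.3 kcal/mol on the way from the gas phase into the SMD (solvation model based on density) continuum model of toluene, at B3LYP-D3(BJ)/def2-SVP, in electronic energy: the two values count as about the same.

What does the whole step release? The calculation arrives at a reaction energy that comes to -38.8 kcal/mol between the separate, relaxed molecules of the two sides, in electronic energy at ωB97M-V/def2-TZVP//B3LYP-D3(BJ)/def2-SVP in the gas phase.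

The last question is the height of the barrier across the methods. With the saddle point and the minima on both sides kept as optimised at B3LYP-D3(BJ)/def2-SVP, the barrier in electronic energy above the separated molecules in the gas phase comes to 11.2 kcal/mol at B3LYP-D3(BJ)/def2-SVP, 19.3 kcal/mol at B3LYP/6-31G(d), 13.2 kcal/mol at PBE0-D3(BJ)/def2-TZVP, 17.1 kcal/mol at ωB97X-D/def2-TZVP and 15.1 kcal/mol at ωB97M-V/def2-TZVP. The blind forecast of 13.0 kcal/mol for the barrier in electronic energy above the separated molecules at ωB97M-V/def2-TZVP//B3LYP-D3(BJ)/def2-SVP in the gas phase came out 2.1 kcal/mol too low.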